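Start with the drawing and trust nothing else yet: `CC(=O)N(C)c1cn[c:2]([N:5]=[N+:4]=[N-:8])[n:3]c1>>CC(=O)N(C)c1cn[c:2]2[n:5][n:4][n:8][n:3]2c1`. On the left, C2 carries the azide group, with N5 bonded to C2, N4 in the middle of the chain and N8 at its free end. Next to C2 stands the ring nitrogen N3. The ring has six atoms, two of them nitrogen. Across it from the azide group sits an amide nitrogen that bears a methyl group and an acetyl group. On the right, N8 is bonded to N3: N3-N8 forms, and a new ring closes through N4, N5 and C2. The step drawn here, read from left to right, is an azide-tetrazole ring closure.

What does the drawing leave unknown? How high is the saddle point, and where does the product lie against the reactant? How much of each answer belongs to the method? A sceptic asks first where the structures came from: the saddle point and the minima on both sides were optimised at B3LYP-D3(BJ)/def2-SVP, and every other level named here is a single point on those structures. Unless something else is named, an energy here is an electronic energy at B3LYP-D3(BJ)/def2-SVP in the gas phase, and a barrier is counted from the reactant at its lowest located minimum.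

So how high is the saddle point? The optimisation itself yields a barrier of 24.7 kcal/mol in electronic energy above the reactant at its lowest located minimum at B3LYP-D3(BJ)/def2-SVP in the gas phase. What do the single points make of it? The first of them brings a barrier of 22.5 kcal/mol in electronic energy above the reactant at its lowest located minimum at B3LYP/6-31G(d)//B3LYP-D3(BJ)/def2-SVP in the gas phase. A change of basis set brings a barrier of 24.6 kcal/mol in electronic energy above the reactant at its lowest located minimum at B3LYP-D3(BJ)/def2-TZVP//B3LYP-D3(BJ)/def2-SVP in the gas phase. A further functional enters with a barrier of 26.1 kcal/mol in electronic energy above the reactant at its lowest located minimum at ωB97X-D/def2-SVP//B3LYP-D3(BJ)/def2-SVP in the gas phase. Its partner on another basis set gives a barrier of 25.2 kcal/mol in electronic energy above the reactant at its lowest located minimum at ωB97X-D/6-311+G(d,p)//B3LYP-D3(BJ)/def2-SVP in the gas phase. The remaining single point comes to a barrier of 27.7 kcal/mol in electronic energy above the reactant at its lowest located minimum at M06-2X/def2-TZVP//B3LYP-D3(BJ)/def2-SVP in the gas phase.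

And the other end of the step: where does the product stand? The optimised minima carry a reaction energy in electronic energy between the separate, relaxed molecules of the two sides at B3LYP-D3(BJ)/def2-SVP in the gas phase that comes to 5.9 kcal/mol. The single points, in the same order, start with a reaction energy in electronic energy between the separate, relaxed molecules of the two sides at B3LYP/6-31G(d)//B3LYP-D3(BJ)/def2-SVP in the gas phase that comes to 3.6 kcal/mol. Next comes a reaction energy in electronic energy between the separate, relaxed molecules of the two sides at B3LYP-D3(BJ)/def2-TZVP//B3LYP-D3(BJ)/def2-SVP in the gas phase that comes to 6.2 kcal/mol. The calculation continues with a reaction energy in electronic energy between the separate, relaxed molecules of the two sides at ωB97X-D/def2-SVP//B3LYP-D3(BJ)/def2-SVP in the gas phase that comes to 2.3 kcal/mol. Then there is a reaction energy in electronic energy between the separate, relaxed molecules of the two sides at ωB97X-D/6-311+G(d,p)//B3LYP-D3(BJ)/def2-SVP in the gas phase that comes to 2.2 kcal/mol. The series closes with a reaction energy in electronic energy between the separate, relaxed molecules of the two sides at M06-2X/def2-TZVP//B3LYP-D3(BJ)/def2-SVP in the gas phase that comes to 3.1 kcal/mol.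

One question remains for the barrier: in which direction, and by how much, does each single point stand off from the level of the geometry? Set against B3LYP-D3(BJ)/def2-SVP, B3LYP/6-31G(d)//B3LYP-D3(BJ)/def2-SVP lowers the barrier, counted from the reactant at its lowest located minimum, by 2.2 kcal/mol, both in electronic energy in the gas phase. Set against B3LYP-D3(BJ)/def2-SVP, B3LYP-D3(BJ)/def2-TZVP//B3LYP-D3(BJ)/def2-SVP moves the barrier, counted from the reactant at its lowest located minimum, by 0.1 kcal/mol, which counts as about the same, both in electronic energy in the gas phase. Set against B3LYP-D3(BJ)/def2-SVP, ωB97X-D/def2-SVP//B3LYP-D3(BJ)/def2-SVP raises the barrier, counted from the reactant at its lowest located minimum, by 1.3 kcal/mol, both in electronic energy in the gas phase. Set against B3LYP-D3(BJ)/def2-SVP, ωB97X-D/6-311+G(d,p)//B3LYP-D3(BJ)/def2-SVP moves the barrier, counted from the reactant at its lowest located minimum, by 0.4 kcal/mol, which counts as about the same, both in electronic energy in the gas phase. Set against B3LYP-D3(BJ)/def2-SVP, M06-2X/def2-TZVP//B3LYP-D3(BJ)/def2-SVP raises the barrier, counted from the reactant at its lowest located minimum, by 2.9 kcal/mol, both in electronic energy in the gas phase.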